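When someone quotes the barrier of this step, which number do they actually mean?

Let us start with the drawing: `FC(F)(F)c1ccc([C:3](=[S:8])[O:7][c:5]2ccccc2)cc1>>FC(F)(F)c1ccc([C:3]([S:8][c:5]2ccccc2)=[O:7])cc1`. On the left, C3 stands on a benzene ring that carries the trifluoromethyl group para to it. C3 also has a double bond to S8, and O7 links C3 to C5, a carbon of an unsubstituted phenyl ring. On the right, S8 links C3 to C5, and O7 is double-bonded to C3. As drawn, from left to right, this step is a 1,3 shift of an aryl group from oxygen to sulfur in O-aryl thiono compounds. C5-S8 forms and C5-O7 breaks, while C3-S8 drops to a single bond and O7-C3 rises to a double bond.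

Now your question can be put precisely. How high is the saddle point between these two ends? What happens to that height when we change the kind of energy, the level or the medium?

Throughout, energies are given in electronic energy at ωB97M-V/def2-TZVP//B3LYP-D3(BJ)/def2-SVP in the gas phase and a barrier is counted from the minimum at the reactant end of the path, unless something else is named. On that footing, the calculation arrives at a barrier of 43.8 kcal/mol at ωB97M-V/def2-TZVP//B3LYP-D3(BJ)/def2-SVP in the gas phase, in electronic energy, above the minimum at the reactant end of the path.

Let us go through the kinds of energy one at a time. Bringing in the zero-point term gives a barrier of 42.1 kcal/mol at ωB97M-V/def2-TZVP//B3LYP-D3(BJ)/def2-SVP in the gas phase, in electronic energy with zero-point energy, above the minimum at the reactant end of the path. Enthalpy comes next, with a barrier of 42.0 kcal/mol at ωB97M-V/def2-TZVP//B3LYP-D3(BJ)/def2-SVP in the gas phase, in enthalpy, above the minimum at the reactant end of the path. The harmonic treatment then yields a barrier of 43.6 kcal/mol at ωB97M-V/def2-TZVP//B3LYP-D3(BJ)/def2-SVP in the gas phase, in free energy (harmonic, 1 atm), above the minimum at the reactant end of the path. With the low modes handled after Grimme, we reach a barrier of 42.6 kcal/mol at ωB97M-V/def2-TZVP//B3LYP-D3(BJ)/def2-SVP in the gas phase, in free energy (low modes after Grimme, 1 atm), above the minimum at the reactant end of the path.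

There is one more choice to make. The standard state names the concentration of a dissolved species to which its free energy refers. Using that reference, the harmonic treatment gives a barrier of 43.6 kcal/mol at ωB97M-V/def2-TZVP//B3LYP-D3(BJ)/def2-SVP in the gas phase, in free energy (harmonic, 1 M), above the minimum at the reactant end of the path. The Grimme treatment gives a barrier of 42.6 kcal/mol at ωB97M-V/def2-TZVP//B3LYP-D3(BJ)/def2-SVP in the gas phase, in free energy (low modes after Grimme, 1 M), above the minimum at the reactant end of the path.

Now keep the structures as they are and vary only the level. On the geometries optimised at B3LYP-D3(BJ)/def2-SVP, the saddle point's and those of the minima on both sides, the barrier in electronic energy above the minimum at the reactant end of the path in the gas phase comes to 42.3 kcal/mol at B3LYP-D3(BJ)/def2-SVP, 39.9 kcal/mol at B3LYP-D3(BJ)/def2-TZVP, 46.2 kcal/mol at M06-2X/6-311+G(d,p), 43.5 kcal/mol at PBE0-D3(BJ)/def2-SVP and 43.8 kcal/mol at ωB97M-V/def2-TZVP. Taken one at a time, set against B3LYP-D3(BJ)/def2-SVP, B3LYP-D3(BJ)/def2-TZVP//B3LYP-D3(BJ)/def2-SVP lowers the barrier, counted from the minimum at the reactant end of the path, by 2.4 kcal/mol; both barriers are in electronic energy in the gas phase. Next, set against B3LYP-D3(BJ)/def2-SVP, M06-2X/6-311+G(d,p)//B3LYP-D3(BJ)/def2-SVP raises the barrier, counted from the minimum at the reactant end of the path, by 3.9 kcal/mol; both barriers are in electronic energy in the gas phase. Then, set against B3LYP-D3(BJ)/def2-SVP, PBE0-D3(BJ)/def2-SVP//B3LYP-D3(BJ)/def2-SVP raises the barrier, counted from the minimum at the reactant end of the path, by 1.2 kcal/mol; both barriers are in electronic energy in the gas phase.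

The medium is the last thing to vary. At B3LYP-D3(BJ)/def2-SVP, in electronic energy, a conductor-like polarizable continuum model of acetonitrile in place of the gas phase moves the barrier, counted from the minimum at the reactant end of the path, by 0.0 kcal/mol: the two values count as about the same. Likewise, at B3LYP-D3(BJ)/def2-SVP, in electronic energy, the SMD (solvation model based on density) continuum model of acetonitrile in place of the gas phase moves the barrier, counted from the minimum at the reactant end of the path, by 0.0 kcal/mol: the two values count as about the same. For the other solvent, at B3LYP-D3(BJ)/def2-SVP, in electronic energy, a conductor-like polarizable continuum model of toluene in place of the gas phase moves the barrier, counted from the minimum at the reactant end of the path, by 0.0 kcal/mol: the two values count as about the same. Finally, at B3LYP-D3(BJ)/def2-SVP, in electronic energy, the SMD (solvation model based on density) continuum model of toluene in place of the gas phase moves the barrier, counted from the minimum at the reactant end of the path, by 0.0 kcal/mol: the two values count as about the same.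

Where does the step lead? It ends with a -10.9 kcal/mol reaction energy at ωB97M-V/def2-TZVP//B3LYP-D3(BJ)/def2-SVP in the gas phase, in electronic energy, between the minima at the two ends of the path. It also shows a -9.0 kcal/mol reaction energy at B3LYP-D3(BJ)/def2-SVP in the gas phase, in electronic energy, between the minima at the two ends of the path.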